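At the reactant end of the path, before any bond has started to change, every atom of the step still belongs to one molecule, and the reaction as drawn is `COC[C:3]1=[CH:7][C@@H:2](C)[N:1]=[N:8][CH2:4]1>>COC[C:3](/[CH:7]=[CH:2]/C)=[CH2:4].[N:1]#[N:8]`. The step drawn here, read from left to right, is a retro-Diels-Alder loss of dinitrogen from a 3,6-dihydropyridazine to a diene.

The starting material, `COC[C:3]1=[CH:7][C@@H:2](C)[N:1]=[N:8][CH2:4]1`, is a six-membered ring of four carbons and two nitrogens. Walk round it from the nitrogens. N1 and N8 are joined by a double bond, the azo unit of the ring. N1 is bonded to C2, a ring carbon with one hydrogen and a methyl group; C2 is a stereocentre, and the drawing gives its configuration. C2 is bonded to C7, a ring carbon with one hydrogen. C7 is joined to C3 by the one carbon-carbon double bond of the ring. C3 has no hydrogen of its own and carries the methoxymethyl side chain. C3 is bonded to C4, a ring methylene, and C4 closes the ring onto N8.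

Two products come out. One is the nitrogen molecule, `[N:1]#[N:8]`, made of N1 and N8. The other is the open-chain diene `C=C(/C=C/C)COC`, which keeps every carbon of the starting material and the ether oxygen.

Now the bonds. Two bonds break: C2-N1 and C4-N8. These are the two carbon-nitrogen bonds of the ring, so the ring opens and the nitrogen pair leaves. N8-N1 rises to a triple bond. C2-C7 rises to a double bond, and C3-C4 rises to a double bond. C7-C3 drops to a single bond. No two atoms that were apart in the ring end up bonded, so those four bonds stay in place and change their order.

The two carbons that give up nitrogen are not alike as drawn. C2 bears the methyl group and a hydrogen, and in the diene it is the methyl-bearing end of a double bond drawn trans, no longer a stereocentre. C4 bears two hydrogens and becomes a bare methylene end. The methoxymethyl group stands on C3, the inner diene carbon next to C4, and its oxygen lies one carbon away from C3. C7, the other inner carbon, bears a hydrogen.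

A bond's progress is the share made of its change in Wiberg bond order from end to end of the path; the energies, electronic, in the gas phase, at B3LYP-D3(BJ)/def2-SVP, count from the minimum at the reactant end of the path. The barrier comes to 8.4 kcal/mol, the reaction energy to -32.3 kcal/mol. At the saddle point C2-N1 measures 1.83 Å (bond order 0.58) and C4-N8 measures 1.81 Å (bond order 0.61). 37%: so far, on the mean, the two breaking bonds have come at the saddle point; over 274 steps of the class, computed alike, the median is 38%, and the middle eight tenths run from 35% to 41%: this step lies inside that span. Up to a reaction energy of -31.5 kcal/mol, their median, these steps make up the more downhill half, with saddle points at a median of 38%; the other half at 39%: within a point of each other: in this class the two halves do not part; this step is of the more downhill half. Three classes, computed alike and ordered by their median reaction energies, each with that median and, behind it, the median of how far the bonds have come at its saddle points: this step's own class, 274 steps: -31.5 kcal/mol, 38%; 342 steps of the kind a [2+2] cycloaddition of a ketene with a carbonyl compound to a beta-lactone: -30.7 kcal/mol, 34%; 333 steps of the kind a cheletropic loss of carbon monoxide from a cyclic ketone to a diene: +28.4 kcal/mol, 58%. Within 3 points of the median of this step's class: there lie eight of ten or more of its steps, and so much a next step of the class has to allow for.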